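`[CH:8]#[CH:6].C[S:4][OH:1]>>C[S@:4]([CH:6]=[CH2:8])=[O:1]`

`[CH:8]#[CH:6].FC(F)(F)c1ccc([S:4][OH:1])cc1>>FC(F)(F)c1ccc([S@@:4]([CH:6]=[CH2:8])=[O:1])cc1`

The pair shown is made of two reactions of a single class: each time, from left to right as drawn, a syn addition of a sulfenic acid to an alkyne over five centres, giving the vinyl sulfoxide.

Both members have the same alkyne on the left-hand side, with its two carbons labelled C6 and C8, and the same three reacting atoms in the sulfenic acid: the sulfur S4, the oxygen O1 and the hydrogen H1 on that oxygen. Each left-hand side consists of two separate molecules, the alkyne and the sulfenic acid; each right-hand side is a single molecule, the vinyl sulfoxide. The right-hand side has two bonds that the left-hand side lacks: C6-S4, between the sulfur and one alkyne carbon, and C8-H1, between the other alkyne carbon and the hydrogen from the acid. The O1-H1 bond is gone. C8-C6 is drawn as a triple bond on the left and as a double bond on the right, and the sulfur-oxygen link is drawn single on the left and double on the right.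

The one group changed is the substituent on S4: a methyl group in the methyl member, a 4-(trifluoromethyl)phenyl group in the 4-(trifluoromethyl)phenyl member. On each side of each reaction, this group sits directly on S4, an atom whose bonds change. Within the aryl group, the trifluoromethyl group lies further off, para to the ring carbon bonded to S4.

Both reaction energies are defined alike: the difference between the separate, relaxed molecules of the two sides, with the left-hand side subtracted; which member has the lower, that is the more negative, reaction energy is said only for differences above 1.0 kcal/mol; the same structures, optimised at B3LYP-D3(BJ)/def2-SVP, are used for both kinds of energy, and the harmonic frequencies come from that level; neither the level nor the medium changes: each number is a reaction energy at B3LYP-D3(BJ)/def2-SVP in the gas phase; free energy is meant at 298.15 K, with each molecule as an ideal gas at 1 atm; where two molecules become one, the free motion of two is traded for vibration in one, and the entropy so lost puts the reaction energy in free energy above the electronic one.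

The reaction energies in electronic energy are -27.7 kcal/mol (the methyl member) and -25.3 kcal/mol (the 4-(trifluoromethyl)phenyl member): a difference of 2.4 kcal/mol, and the methyl member lies lower.

Taken in free energy, the reaction energy is -14.6 kcal/mol in the methyl member's case and -12.7 kcal/mol in the 4-(trifluoromethyl)phenyl member's; the difference comes to 1.9 kcal/mol, and the lower value belongs to the methyl member.

On paper, the 4-(trifluoromethyl)phenyl member's reaction forwards and the methyl member's backwards add up to an exchange, whose energy is the 4-(trifluoromethyl)phenyl member's reaction energy less the methyl member's.

On going from electronic energy to free energy the reaction energy of the methyl member shifts by +13.1 kcal/mol, the one of the 4-(trifluoromethyl)phenyl member by +12.6 kcal/mol; with its sign, the difference is +2.4 kcal/mol before and +1.9 kcal/mol after the change, 0.5 kcal/mol apart.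

For this class the count runs over 279 pairs, which draw on 200 reactions: the median sizes are 14.5 kcal/mol for the shift of a reaction energy and 0.4 kcal/mol for the change of a difference; in eight pairs out of ten the change stays at 0.7 kcal/mol or less; a lower member can be named in electronic energy in 191 pairs: in free energy the same member is lower in 178, the other in none, and the call is too close in 13; this pair is one of the pairs counted for the class.

For one more pair from the class, carry the difference in electronic energy over unchanged; eight times out of ten the difference in free energy lies within 0.7 kcal/mol of that; of the 191 ranked pairs the ranking survives in 178; single reaction energies are shifted at least twice as much, 14.5 kcal/mol against 0.4 kcal/mol in the median; the 0.7 kcal/mol reflects how the differences scatter, not how accurate the harmonic treatment is.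

Held against that rule, this pair's difference changes by 0.5 kcal/mol, within the rule's 0.7 kcal/mol; in electronic energy as in free energy, the lower reaction energy belongs to the methyl member.

How often such an estimate holds was counted on some computed cases of the class; for further cases it may hold less often.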